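The groups at the reacting atoms can be read straight from the drawing: `O=[C:1]=[CH2:5].C[C:8](C)=[C:9]=O>>C[C:8]1(C)[C:1](=O)[CH2:5][C:9]1=O`. The step drawn here, read from left to right, is a [2+2] cycloaddition of two ketenes to a cyclobutane-1,3-dione.

The molecule on the left is the parent ketene. Its terminal carbon, C5, is a methylene end, bearing two hydrogens, and it is doubly bonded to C1. C1 is the central carbon of the ketene: it carries a doubly bonded oxygen and has neither a hydrogen nor an alkyl group on it. The second molecule is dimethylketene. It has the same chain of carbon, carbon and oxygen, and its terminal carbon, C8, bears two methyl groups. C9 is its central carbon, doubly bonded to C8 and to an oxygen, and it too carries no substituent of its own.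

Two new carbon-carbon bonds link the molecules, and each joins a terminal carbon of one ketene to the central carbon of the other. C5-C9 forms between the methylene end and the central carbon of dimethylketene. C1-C8 forms between the central carbon of the parent ketene and the carbon that bears the methyl groups. The two central carbons stay unbonded to each other, and so do the two terminal carbons. Within each ketene the carbon-carbon double bond gives up its second bond: C5-C1 drops to a single bond, and C8-C9 drops to a single bond. Neither oxygen enters a new bond, and each remains doubly bonded to its carbon.

What is new in the product is a ring of four carbon atoms, in which C1 and C9 are ketone carbons, C5 is a methylene group linking them on one side, and C8 links them on the other and bears both methyl groups.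

B3LYP-D3(BJ)/def2-SVP for energies, geometries and harmonic frequencies alike, ideal gases at 298.15 K and 1 atm each; in this class two molecules meet at the saddle point, and barriers count from the separated molecules. From electronic to Gibbs free energy a barrier adds three changes: zero-point energy, thermal enthalpy, and entropy times minus the temperature. A correction of +12.9 kcal/mol leads from 18.2 kcal/mol in electronic energy to 31.1 kcal/mol in free energy. By itself the entropy term is +12.2 kcal/mol: two molecules that moved freely are one unit at the saddle point, and that motion is now vibration. Four in five of 99 counted reactions of the class show a correction from +12.9 kcal/mol to +14.7 kcal/mol, median +13.8 kcal/mol; here it lies at the lower end of that range. A margin of 0.9 kcal/mol around the electronic barrier plus 13.8 kcal/mol took in at least four in five of these reactions: keep it for a further reaction. 18.2 kcal/mol plus 13.8 kcal/mol makes 32.0 kcal/mol; computed: 31.1 kcal/mol; the gap, 0.9 kcal/mol, lies inside the margin.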